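What the forecaster had to work with was a drawing and a short list: the starting molecules, the product, the bonds that change, the level and the medium. It had no number from the calculation, so it saw no energy, no length and no charge. The step on the page runs `O=[N+]([O-])c1cccc([C:2]#[N+:1][O-:3])c1.C[C:5]#[C:9]C>>C[c:5]1[c:2](-c2cccc([N+](=O)[O-])c2)[n:1][o:3][c:9]1C`.

As drawn, from left to right, this step is a 1,3-dipolar cycloaddition of a nitrile oxide to an alkyne. Partner A is `O=[N+]([O-])c1cccc([C:2]#[N+:1][O-:3])c1`, which bears N1, C2 and O3, and partner B is `C[C:5]#[C:9]C`, which bears C5 and C9. On partner A the benzene ring carries a nitro group and, meta to it, the chain of C2, N1 and O3. Partner B is a four-carbon alkyne with a methyl group on each of C5 and C9. Two bonds form, C2-C5 and O3-C9, and the atoms C2, N1, O3, C9 and C5 end up in one five-membered ring.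

From these structures the forecaster reasoned that the carbon end of the dipole would interact the more strongly of its two ends. It concluded that C2-C5 should be somewhat shorter than O3-C9 at the transition state. The forecaster reasoned that the nitro group would pull electron density off the dipole and lower its orbitals, and that this should help the interaction with the alkyne. The forecaster judged that an alkyne would reorganize less than an alkene, and that this should keep the barrier down. The forecaster pictured an early transition state with long forming bonds and an alkyne still close to linear.

Now the calculation, beginning with the geometry of the saddle point. The optimised structure has C2-C5 measuring 2.26 Å at the transition state. The forecast of 2.22 Å for C2-C5 turned out 0.04 Å too short, which counts as a hit. On the oxygen side the structure shows O3-C9 measuring 2.34 Å. The forecast of 2.40 Å for O3-C9 turned out 0.06 Å too long, which counts as a hit. For comparison, the finished ring has C2-C5 measuring 1.44 Å at the product end of the path and O3-C9 measuring 1.35 Å.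

Lengths are one measure of how far the new bonds have come, and bond orders are another. Here by bond order is meant the Wiberg bond order in the IAO basis, by charge the IAO charge, at B3LYP-D3(BJ)/def2-SVP. The saddle point carries a bond order of 0.26 for C2-C5 at the transition state and a bond order of 0.19 for O3-C9. C2-C5 has covered 21% of the way to its product bond order, and O3-C9 has covered 17% of the way to its product bond order. On average the two forming bonds stand at 19% of their change in bond order. On the place of the saddle point along the path, the blind forecast that the transition state would be early holds: this is an early transition state. Inside the partners the old bonds show a bond order of 1.42 for N1-O3 at the transition state, a bond order of 2.07 for C2-N1 and a bond order of 2.52 for C5-C9. For the balance between the two new bonds the calculation has a synchronicity of 0.88 at the transition state. The path has a single stage.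

Now to the frontier orbitals of the two molecules. Partner A brings the HOMO of partner A at -7.1 eV at B3LYP-D3(BJ)/def2-SVP and the LUMO of partner A at -3.0 eV at B3LYP-D3(BJ)/def2-SVP. Partner B brings the HOMO of partner B at -6.8 eV at B3LYP-D3(BJ)/def2-SVP and the LUMO of partner B at 1.5 eV at B3LYP-D3(BJ)/def2-SVP. The gap from the HOMO of partner A to the LUMO of partner B at B3LYP-D3(BJ)/def2-SVP, 8.6 eV, is larger than the gap from the HOMO of partner B to the LUMO of partner A at B3LYP-D3(BJ)/def2-SVP, 3.8 eV.

Does charge pass between the partners on the way up? Partner B has given up 0.05 e of charge at the transition state, and partner A has taken up 0.05 e of charge at the transition state. Atom by atom, the alkyne shows C9 with a charge of -0.06 e at the reactant end of the path and then C9 with a charge of 0.00 e at the transition state. Its other end has C5 with a charge of -0.07 e at the reactant end of the path and then C5 with a charge of -0.09 e at the transition state. On the dipole the oxygen end has O3 with a charge of -0.35 e at the reactant end of the path and then O3 with a charge of -0.31 e at the transition state.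

That leaves the energies, which a chemist planning this step wants to see. The setting, unless another is named: electronic energy, ωB97M-V/def2-TZVP//B3LYP-D3(BJ)/def2-SVP, the gas phase, with a barrier measured from the separated molecules. For the whole step the calculation gives a -84.7 kcal/mol reaction energy between the separate, relaxed molecules of the two sides, in electronic energy at ωB97M-V/def2-TZVP//B3LYP-D3(BJ)/def2-SVP in the gas phase. The climb to the saddle point can be split up by partner. The electronic distortion energy of partner B at B3LYP-D3(BJ)/def2-SVP in the gas phase, 8.8 kcal/mol, is smaller than that of partner A, 18.8 kcal/mol. The 18.8 kcal/mol of electronic energy to distort partner A, the 8.8 kcal/mol of electronic energy to distort partner B and the electronic interaction energy of -14.8 kcal/mol between them add up to the barrier of 12.8 kcal/mol in electronic energy above the separated molecules at B3LYP-D3(BJ)/def2-SVP in the gas phase. The working figure for the climb is a barrier that comes to 16.7 kcal/mol above the separated molecules, in electronic energy at ωB97M-V/def2-TZVP//B3LYP-D3(BJ)/def2-SVP in the gas phase. The blind forecast of 13.0 kcal/mol for the barrier in electronic energy above the separated molecules at ωB97M-V/def2-TZVP//B3LYP-D3(BJ)/def2-SVP in the gas phase turned out 3.7 kcal/mol too low.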